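The reaction `CC(C)/[CH:4]=[S+:6]/[O-:1].C[C:2](c1ccoc1)=[CH2:9]>>CC(C)[C@H:4]1[S:6][O:1][CH2:9][C@@:2]1(C)c1ccoc1` is read by its bonds: C4-C2 forms and O1-C9 forms. No bond breaks outright. C4-S6 drops to a single bond, and C2-C9 drops to a single bond.

The sulfur partner is a three-atom chain of C4, S6 and O1. C4 carries an isopropyl group and one hydrogen and is double-bonded to S6. S6 bears a positive formal charge and is singly bonded to O1, which bears a negative formal charge. The chain ends at C4 and O1, and these two atoms take the new bonds, while S6 in the middle takes none. The other partner is an alkene with two unlike carbons. C2 carries a methyl group and a furan ring, attached through a ring carbon that has no bond to the ring oxygen. C9 is a methylene end with two hydrogens. As drawn, the new bonds join C4 to the substituted carbon C2 and O1 to the methylene carbon C9.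

The product is `CC(C)[C@H:4]1[S:6][O:1][CH2:9][C@@:2]1(C)c1ccoc1`. Counting round it gives C4, S6, O1, C9, C2 and back to C4, a five-membered ring in which S6 and O1 are neighbours. S6 is neutral there, with single bonds to C4 and O1, and O1 is neutral, with single bonds to S6 and C9. C2 carries four carbon substituents: the methyl group, the furan ring, C9 and C4. C4 carries the isopropyl group, a hydrogen, S6 and C2. Both are stereocentres, each with the configuration drawn. The furan ring and the isopropyl group stand unchanged on both sides of the reaction. Both new bonds belong to the same step, and at its saddle point the reacting atoms form a ring of five atoms, exo. Endo and exo go by the alkene's methyl group here, and not by its aryl group.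

Energies are electronic, at B3LYP-D3(BJ)/def2-SVP; the barrier is counted from the complex of the two partners; each number in a solvent rests on single points at the gas-phase geometries and is set against the gas phase; 0.5 kcal/mol or less counts as about the same. The calculation gives this step a barrier of 18.0 kcal/mol in the gas phase. Acetonitrile raises the barrier by 1.6 kcal/mol in the conductor-like model and raises it by 0.8 kcal/mol in SMD. Toluene raises the barrier by 0.8 kcal/mol in the conductor-like model and raises it by 0.3 kcal/mol in SMD: the second counts as about the same as in the gas phase. Of the two solvents in the conductor-like model, acetonitrile gives the higher barrier, by 0.8 kcal/mol. The charges are IAO charges. The labelled atoms are C4, S6 and O1 of the sulfur partner and C2 and C9 of the alkene: C4-C2 forms, O1-C9 forms, C4-S6 drops to a single bond and C2-C9 drops to a single bond. At the transition state the labelled atoms bear 0.62 e less charge, signs aside, than at the reactant end of the path. Take 100 steps computed alike whose labelled atoms bear over 0.10 e less charge, signs aside, at the transition state: acetonitrile in the conductor-like model lowers the barrier in 31 of them, leaves it about the same in 35 and raises it in 34; this step is among the 34 with the higher barrier; in SMD acetonitrile raises this step's barrier. The def2-SVP basis is too small for the bonds of oxidised sulfur. This step's gas-phase barrier is better taken from ωB97M-V/def2-TZVP, which on the same geometries gives 26.5 kcal/mol.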